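What sits on the reacting atoms of `c1coc(/[CH:5]=[CH:2]/[CH:8]=[CH2:1])c1.CC(=O)OC[CH:4]=[O:6]>>CC(=O)OC[C@@H:4]1[CH2:1][CH:8]=[CH:2][C@H:5](c2ccco2)[O:6]1`? C5 carries a furyl group, and it stands at one end of the chain C5, C2, C8, C1. C1, at the other end of that chain, is a bare methylene end. C4 carries an acetoxymethyl group and is joined to O6 by a double bond.

As drawn, from left to right, this step is a hetero-Diels-Alder reaction of a diene with a heterodienophile.

Which bonds change? C1-C4 forms and C5-O6 forms, and a ring of six atoms closes. C8-C2 rises to a double bond. C1-C8, C2-C5 and C4-O6 each drop to a single bond.

What might one foresee from these structures alone? The forecaster reasoned that a carbonyl partner without a catalyst should be sluggish because its carbon-oxygen pi bond is strong and its orbital match is poor. It expected polarisation from the furyl group and the ester-bearing chain to ease that climb somewhat. The forecaster expected energy to be released because two pi bonds would become two sigma bonds. It expected less release than in an all-carbon case because the strong carbonyl pi bond would go and the furyl group would lose conjugation with the diene.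

How high is the barrier? The level is ωB97M-V/def2-TZVP//B3LYP-D3(BJ)/def2-SVP in the gas phase, the energies are given in electronic energy and a barrier is counted from the separated molecules, unless something else is named. The calculation finds a 21.4 kcal/mol barrier at ωB97M-V/def2-TZVP//B3LYP-D3(BJ)/def2-SVP in the gas phase, in electronic energy, above the separated molecules. The blind forecast of 25.0 kcal/mol for the barrier in electronic energy above the separated molecules at ωB97M-V/def2-TZVP//B3LYP-D3(BJ)/def2-SVP in the gas phase was 3.6 kcal/mol too high.

From where is it counted? Beside the separated molecules stands the complex of the two partners as a second zero. The second count yields a 23.1 kcal/mol barrier at ωB97M-V/def2-TZVP//B3LYP-D3(BJ)/def2-SVP in the gas phase, in electronic energy, above the complex of the two partners. The same two zeros can also be compared at the level of the geometries. Counted from the complex of the two partners the barrier in electronic energy at B3LYP-D3(BJ)/def2-SVP in the gas phase is 3.6 kcal/mol higher than counted from the separated molecules. One caution: in a basis of this size each partner borrows the other's basis functions once the two are close, which lowers the complex and the transition state by a few kcal/mol against the separated molecules (basis-set superposition).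

What do other levels make of the same structures? The barrier in electronic energy above the separated molecules in the gas phase, always with the saddle point and the minima on both sides as optimised at B3LYP-D3(BJ)/def2-SVP, comes to 15.6 kcal/mol at B3LYP-D3(BJ)/def2-SVP, 14.4 kcal/mol at B3LYP-D3(BJ)/6-31G(d), 18.7 kcal/mol at M06-2X/6-31G(d), 16.3 kcal/mol at PBE0-D3(BJ)/def2-TZVP and 21.4 kcal/mol at ωB97M-V/def2-TZVP. Three shifts measure these values against the level of the geometries. Taking them in turn, from B3LYP-D3(BJ)/def2-SVP to B3LYP-D3(BJ)/6-31G(d)//B3LYP-D3(BJ)/def2-SVP the barrier, counted from the separated molecules, falls by 1.2 kcal/mol; both barriers are in electronic energy in the gas phase. Then, from B3LYP-D3(BJ)/def2-SVP to M06-2X/6-31G(d)//B3LYP-D3(BJ)/def2-SVP the barrier, counted from the separated molecules, rises by 3.1 kcal/mol; both barriers are in electronic energy in the gas phase. Finally, from B3LYP-D3(BJ)/def2-SVP to PBE0-D3(BJ)/def2-TZVP//B3LYP-D3(BJ)/def2-SVP the barrier, counted from the separated molecules, moves by 0.7 kcal/mol: the two values count as about the same; both barriers are in electronic energy in the gas phase.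

Where does the step lead? The path shows a -19.9 kcal/mol reaction energy at ωB97M-V/def2-TZVP//B3LYP-D3(BJ)/def2-SVP in the gas phase, in electronic energy, between the minima at the two ends of the path. The same path also has a -15.6 kcal/mol reaction energy at B3LYP-D3(BJ)/def2-SVP in the gas phase, in electronic energy, between the minima at the two ends of the path. The step delivers a -23.4 kcal/mol reaction energy at ωB97M-V/def2-TZVP//B3LYP-D3(BJ)/def2-SVP in the gas phase, in electronic energy, between the separate, relaxed molecules of the two sides. For this end of the path, the blind forecast of -17.0 kcal/mol for the reaction energy in electronic energy between the separate, relaxed molecules of the two sides at ωB97M-V/def2-TZVP//B3LYP-D3(BJ)/def2-SVP in the gas phase was 6.4 kcal/mol too high.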